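The drawing comes first, and what I read from it is what hangs on the atoms that react: `C/[N:1]=[C:3](\C)[O:8][c:5]1ccccc1F>>C[N:1]([C:3](C)=[O:8])[c:5]1ccccc1F`. As drawn, from left to right, this step is a Chapman rearrangement.

Take the left side atom by atom. N1 carries a methyl group and is double-bonded to C3. C3 carries a methyl group of its own and is single-bonded to O8. O8 links C3 to C5, and C5 is a carbon of a benzene ring. One ring carbon next to C5 carries a fluorine, and the other ring carbon next to C5 carries a hydrogen. So the ring has an ortho fluorine, right beside the carbon that reacts. The starting material is an aryl imidate: C3 holds an oxygen and a nitrogen, with the double bond to the nitrogen. N1 and C3 bear no hydrogen.

Now the right side. It is a tertiary amide. N1 carries three carbons: its methyl group, C3 and C5. C3 keeps its methyl group and now has a double bond to O8. The fluorine stands on the same ring carbon as on the left, and that carbon is still the neighbour of C5. The difference at C5 is the atom it holds outside the ring, which is nitrogen on the right and oxygen on the left. The benzene ring is a six-membered ring on both sides of the arrow.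

Four bonds change between the two drawings. C5-N1 forms. C5-O8 breaks. O8-C3 rises to a double bond. C3-N1 drops to a single bond. C3 is bonded to both N1 and O8 on each side of the arrow, so the chain of these three atoms stays in one piece, and the aryl group moves from the oxygen end of that chain to the nitrogen end. The two methyl groups stay on the atoms that hold them on the left, one on N1 and one on C3. Reactant and product contain the same atoms: one molecule goes in, one molecule comes out, and nothing is lost or picked up.

Counted from the minimum at the reactant end of the path, the energies are electronic, at B3LYP-D3(BJ)/def2-SVP in the gas phase; how far a bond has come is measured by the share made of its change in Wiberg bond order from end to end of the path. The barrier comes to 40.7 kcal/mol, the reaction energy to -19.2 kcal/mol. At the saddle point C5-N1 measures 1.81 Å (bond order 0.52) and C5-O8 measures 1.68 Å (bond order 0.59). At the saddle point the two forming and breaking bonds have come 46% of their way on the mean; its class, 111 steps computed alike, has a median of 46%, with eight of ten from 45% to 47%: this step lies at that median. Up to a reaction energy of -18.7 kcal/mol, their median, these steps make up the more downhill half, with saddle points at a median of 46%; the other half at 46%: within a point of each other: in this class the two halves do not part; this step is of the more downhill half. Beside two other classes computed alike, from the most downhill on, each with its median reaction energy and the median of how far the bonds have come at its saddle points: an allylboration of an aldehyde, 88 steps: -35.9 kcal/mol, 38%; this step's class, 111 steps: -18.7 kcal/mol, 46%; a loss of dihydrogen from a five-membered ring (a 1,4-elimination across the ring), 159 steps: +9.0 kcal/mol, 47%. A next step of this step's class has one point to allow for around the class's median: eight of ten or more of its steps keep within that.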